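A: Here is the reactant, `[CH2:1]=[CH:2][O:4][CH2:7]/[CH:8]=[CH:3]/c1cccc(F)c1`, and the product, `[CH2:7]=[CH:8][C@@H:3]([CH2:1][CH:2]=[O:4])c1cccc(F)c1`. On seeing them, the forecaster thought of a shift around a ring of six reacting atoms in a chair. C1-C3 forms and O4-C7 breaks. An aldehyde stands in the product where the vinyl ether stood in the reactant.

B: Which part of the molecule did the forecaster reason from?

A: From the aryl group on C3. The forecaster reasoned that the fluorine was remote and should change little. The forecaster argued that the aryl group was conjugated with the neighbouring double bond in the reactant, and that this conjugation would be given up as C3 became tetrahedral. It reasoned that this cost should put the barrier somewhat above that of the bare parent ether.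

B: And the geometry of the saddle point?

A: The forecaster thought the aryl group would stabilise partial radical or cationic character at C3. It reasoned that the breaking carbon-oxygen bond should therefore be stretched while the new carbon-carbon bond would still be long. The forecaster judged that bond making and bond breaking would both be roughly midway, so it expected a central transition state.

B: Then to the optimised structure. How long is the new bond at the saddle point?

A: The chair saddle point has C1-C3 at 2.38 Å at the transition state, against C1-C3 at 1.55 Å at the product end of the path. On that distance: the blind forecast of 2.30 Å for C1-C3 at the transition state was 0.08 Å too short, which counts as a hit.

B: What about the ether bond?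

A: It starts as O4-C7 at 1.42 Å at the reactant end of the path, and the saddle point shows O4-C7 at 1.99 Å at the transition state. The forecast of 1.95 Å for O4-C7 was 0.04 Å too short, which counts as a hit.

B: Is it a true saddle point, and what moves in it?

A: The frequency analysis finds a single imaginary frequency of 407i cm-1. Within that mode, O4-C7 makes up 58% of the stretching of the two forming and breaking bonds in the imaginary mode, and C1-C3 makes up 42% of the stretching of the two forming and breaking bonds in the imaginary mode.

B: Lengths say only so much. How far has each bond come in bond order?

A: A convention to begin with: bond orders are Wiberg bond orders in the IAO basis and charges are IAO charges, at B3LYP-D3(BJ)/def2-SVP. By that measure, C1-C3 stands at 30% of its change in bond order at the transition state, and O4-C7 stands at 60% of its change in bond order. The sequence is plain in the calculation: along the path O4-C7 changes before C1-C3.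

B: And the four bonds of the ring that only change their order?

A: At the saddle point one finds C2-O4 with a bond order of 1.42 at the transition state, C7-C8 with a bond order of 1.45 and C1-C2 with a bond order of 1.50. The remaining one is C8-C3 with a bond order of 1.45. The forming and breaking bonds alone give a synchronicity of 0.67 at the transition state.

B: Where along the path does that place the saddle point?

A: The mean is the number to ask for: on average the two forming and breaking bonds stand at 45% of their change in bond order at the transition state. As to the position, the blind forecast that the transition state would be central holds: the transition state is central.

B: Does the path have any intermediate stop?

A: In the calculation the path has a single stage.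

B: Now the energies. What convention applies?

A: This one: unless something else is named, an energy here is an electronic energy at ωB97M-V/def2-TZVP on geometries from B3LYP-D3(BJ)/def2-SVP in the gas phase, and a barrier is counted from the reactant at its lowest located minimum. The product side comes with a reaction energy in electronic energy between the separate, relaxed molecules of the two sides at ωB97M-V/def2-TZVP//B3LYP-D3(BJ)/def2-SVP in the gas phase that comes to -14.2 kcal/mol.

B: Does a surrounding medium change the climb?

A: Going from the gas phase to a conductor-like polarizable continuum model of acetonitrile at B3LYP-D3(BJ)/def2-SVP, in electronic energy, lowers the barrier, counted from the reactant at its lowest located minimum, by 1.5 kcal/mol. Going from the gas phase to the SMD (solvation model based on density) continuum model of acetonitrile at B3LYP-D3(BJ)/def2-SVP, in electronic energy, moves the barrier, counted from the reactant at its lowest located minimum, by 0.9 kcal/mol, which counts as about the same.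

B: And how high is the climb itself, across the functionals?

A: The geometry level yields a barrier in electronic energy above the reactant at its lowest located minimum at B3LYP-D3(BJ)/def2-SVP in the gas phase that comes to 28.5 kcal/mol. A range-separated functional leads to a barrier in electronic energy above the reactant at its lowest located minimum at ωB97X-D/def2-TZVP//B3LYP-D3(BJ)/def2-SVP in the gas phase that comes to 34.0 kcal/mol. The reference value is a barrier in electronic energy above the reactant at its lowest located minimum at ωB97M-V/def2-TZVP//B3LYP-D3(BJ)/def2-SVP in the gas phase that comes to 33.8 kcal/mol. The blind forecast of 31.0 kcal/mol for the barrier in electronic energy above the reactant at its lowest located minimum at ωB97M-V/def2-TZVP//B3LYP-D3(BJ)/def2-SVP in the gas phase was 2.8 kcal/mol too low.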